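The first partner, `CC(=O)/[CH:2]=[N+:1](/C)[O-:3]`, carries an acetyl group and one hydrogen on C2, a methyl group on the positively charged N1, and a formal negative charge on O3. The second partner, `COC(=O)[C:9]#[C:8]C(F)(F)F`, is an alkyne with a trifluoromethyl group on C8 and a methyl ester group on C9. The product, `COC(=O)[C:9]1=[C:8](C(F)(F)F)[C@H:2](C(C)=O)[N:1](C)[O:3]1`, holds a ring of five atoms, and the substituents sit where they sat in the partners.

Comparing the drawings gives the list of bond changes. C2-C8 forms and O3-C9 forms, and these two new bonds close the ring. C2-N1 drops to a single bond, and C8-C9 drops to a double bond. The formal charges on N1 and O3 are gone in the product. At the saddle point the reacting atoms form a ring of five atoms.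

What remains open cannot be read from drawings. Does the ring close in one go or by way of an intermediate? Where on the way does the energy reach its top, and how high is that top? How far has each new bond come at a given point of the path?

Two conventions are needed for what comes next: by bond order is meant the Wiberg bond order in the IAO basis, and the level is B3LYP-D3(BJ)/def2-SVP in the gas phase and the energies are given in electronic energy, unless something else is named; a barrier is counted from the complex of the two partners.

On the question of an intermediate, the path runs in one stage.

Now to the place of the top. According to the calculation, the transition state comes at 44% of the stretch of the path in which the bonds change. In addition, judged by how far the bond changes have come, the transition state is early.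

How high is the top? The climb comes out as a barrier in electronic energy above the complex of the two partners at B3LYP-D3(BJ)/def2-SVP in the gas phase that comes to 13.2 kcal/mol. A single-point energy on the same geometry yields a barrier in electronic energy above the complex of the two partners at ωB97M-V/def2-TZVP//B3LYP-D3(BJ)/def2-SVP in the gas phase that comes to 14.5 kcal/mol.

The next thing to look at is the pair of new contacts in the middle of the stretch, with their lengths and bond orders. There, 50% into the stretch of the path in which the bonds change, the electronic energy at B3LYP-D3(BJ)/def2-SVP in the gas phase stands at 12.6 kcal/mol above the complex of the two partners; C2-C8 is 2.01 Å long (bond order 0.47), O3-C9 is 2.08 Å long (0.36).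

How far along does each of the two new bonds pass the midpoint of its own change? For the carbon-carbon contact, C2-C8 reaches half of its change at 52% of the stretch of the path in which the bonds change. For the oxygen-carbon contact, O3-C9 reaches half of its change at 65% of that stretch.

What is left to inspect is the product end, where the five-membered ring stands as drawn and the two lengths can be held against ordinary single bonds. Here, 99% into the stretch of the path in which the bonds change, the electronic energy at B3LYP-D3(BJ)/def2-SVP in the gas phase stands at 23.9 kcal/mol below the complex of the two partners; C2-C8 is 1.55 Å long (bond order 0.94), O3-C9 is 1.39 Å long (1.03).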